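Start at the reactant end of the path and take only what the drawing itself allows, here the whole step with its labelled atoms: `CS[C:8](=[S:9])[O:1][c:2]1cccc(C(=O)N(C)C)c1>>CS[C:8]([S:9][c:2]1cccc(C(=O)N(C)C)c1)=[O:1]`. Which atom does the aryl group leave, and which does it reach? The step drawn here, read from left to right, is a 1,3 shift of an aryl group from oxygen to sulfur in O-aryl thiono compounds.

At the left of the arrow, C2 is a ring carbon bonded to O1, O1 is bonded to C8, and C8 carries S9 by a double bond and a methylthio group by a single bond. The dimethylamide group stands meta to C2 and is drawn alike on both sides, as is the methylthio group. At the right of the arrow, S9 holds the ring and O1 is bonded to C8 alone. So C2-O1 breaks and C2-S9 forms, and O1-C8 rises to a double bond and C8-S9 drops to a single bond. A drawing of this kind carries no distance and no energy, and a sceptic accepts neither without a computed value. Two conventions have to be fixed for those values. Bond orders are Wiberg bond orders in the IAO basis and charges are IAO charges. Unless the sentence names something else, read every energy as electronic energy at B3LYP-D3(BJ)/def2-SVP in the gas phase and every barrier as measured from the minimum at the reactant end of the path.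

How far does S9 stand from C2 at the near end of the stretch, and how firmly is O1 held there? At 1% of the stretch of the path in which the bonds change, the electronic energy at B3LYP-D3(BJ)/def2-SVP in the gas phase is 17.2 kcal/mol above the minimum at the reactant end of the path, with C2-S9 at 2.62 Å (bond order 0.06), C2-O1 at 1.47 Å (0.89). C2 is the atom to watch from here on: it is the ring carbon that changes partner.

Where does the transition state lie? The transition state comes at 48% of the stretch of the path in which the bonds change. How high does it stand? The climb comes out as a 41.8 kcal/mol barrier at B3LYP-D3(BJ)/def2-SVP in the gas phase, in electronic energy, above the minimum at the reactant end of the path, and right beside it stands a 42.8 kcal/mol barrier at ωB97M-V/def2-TZVP//B3LYP-D3(BJ)/def2-SVP in the gas phase, in electronic energy, above the minimum at the reactant end of the path. How far have the two changing bonds come there? The two forming and breaking bonds have made 53% of their change in bond order at the transition state, on average: by that measure (under 40% early, over 60% late) it is central; where it lies on the way, in per cent of the stretch, is another measure. The path runs in one stage.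

How far do S9 and O1 stand from C2 just beyond the top? At 49% of the stretch of the path in which the bonds change, the electronic energy at B3LYP-D3(BJ)/def2-SVP in the gas phase is 41.7 kcal/mol above the minimum at the reactant end of the path, with C2-S9 at 2.31 Å (bond order 0.54), C2-O1 at 1.89 Å (0.39). At 49% of that stretch the path is not yet at its end: the energy there lies 53.2 kcal/mol above the minimum at the product end of the path. For the whole step the calculation gives a reaction energy of -11.5 kcal/mol at B3LYP-D3(BJ)/def2-SVP in the gas phase, in electronic energy, between the minima at the two ends of the path.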